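How does a hydrogen get from a methyl group to the nitrile carbon in this molecule, and how high is the climb?

That is a good one to take slowly. Start at the reactant end, where every bond is still as drawn, and read the whole reaction from left to right: `C[C:6]([CH3:4])=[C:3](C)[N-:7][N+:1]#[C:9]c1ccco1>>C[C:6](=[CH2:4])/[C:3](C)=[N:7]\[N:1]=[CH:9]\c1ccco1`.

On the left, C6 carries two methyl groups, and C6 is joined by a double bond to C3. One of those methyl groups is C4, which holds H4. C3 carries a methyl group of its own and N7, which bears the negative formal charge. N7 is joined to N1, which bears the positive formal charge, and N1 is joined by a triple bond to C9. C9 carries the furan ring, a five-membered ring with one oxygen. On the right, the structure has no formal charges. C4 is now a methylene end on C6, and C9 holds the former H4.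

As drawn, from left to right, this step is a [1,6] shift of hydrogen from a methyl group, cis to the dipole on the far carbon of the vinyl group, to the nitrile carbon of an N-vinyl nitrile imine, giving an azine. This shift is one of two rival steps of this nitrile imine, and this calculation does not show it to beat the other, ring closure to a 4H-pyrazole.

Now take the bonds one at a time. H4-C4 breaks and H4-C9 forms. In the same step, C4-C6 rises to a double bond, C6-C3 drops to a single bond, C3-N7 rises to a double bond, and the triple bond N1-C9 becomes a double bond. N7-N1 is drawn single on both sides. C4 and C9 are the two ends of a six-atom chain: C4, C6, C3, N7, N1, C9.

We need two conventions to follow the path. Unless something else is named, an energy here is an electronic energy at B3LYP-D3(BJ)/def2-SVP in the gas phase and a barrier is counted from the minimum at the reactant end of the path. The bond orders are of Wiberg's kind, in the IAO basis and the charges are IAO charges.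

Where does the transition state lie? The transition state lies at 50% of the stretch of the path in which the bonds change. How high is the barrier? The climb comes out as a barrier of 19.0 kcal/mol above the minimum at the reactant end of the path, in electronic energy at B3LYP-D3(BJ)/def2-SVP in the gas phase. Beside it stands a barrier of 22.1 kcal/mol above the minimum at the reactant end of the path, in electronic energy at ωB97M-V/def2-TZVP//B3LYP-D3(BJ)/def2-SVP in the gas phase.

What are the lengths and bond orders of H4-C9 and H4-C4 at the top? The point at 50% of the stretch of the path in which the bonds change has an electronic energy at B3LYP-D3(BJ)/def2-SVP in the gas phase of 19.0 kcal/mol above the minimum at the reactant end of the path, with 1.39 Å for H4-C9 (bond order 0.41), 1.33 Å for H4-C4 (0.51). How far have the bond changes come there on average? Judged by how far the bond changes have come at the transition state, 45% on average (under 40% early, over 60% late), the transition state is central; the per cent of the stretch says where it lies on the way, which is another measure. Along the path the bonds change in one stage.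

Now look again at H4-C9 and H4-C4: the point at 94% of the stretch of the path in which the bonds change has an electronic energy at B3LYP-D3(BJ)/def2-SVP in the gas phase of 3.8 kcal/mol above the minimum at the reactant end of the path, with 1.10 Å for H4-C9 (bond order 0.86), 1.99 Å for H4-C4 (0.04). From the point at 94% of that stretch the energy has 28.0 kcal/mol yet to fall to the minimum at the product end of the path. The calculation gives a reaction energy of -24.2 kcal/mol between the minima at the two ends of the path, in electronic energy at B3LYP-D3(BJ)/def2-SVP in the gas phase.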